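Two structures go in, one comes out: `C=CC[N+:2](=[CH2:8])[O-:4].C1CC([CH:7]=[CH2:9])C1>>C=CC[N:2]1[CH2:8][CH2:9][C@H:7](C2CCC2)[O:4]1`. The forecaster reasoned that the cyclobutyl group would be a simple alkyl substituent on a vinyl group. It expected that ring neither to activate the alkene nor to deactivate it strongly.

The step drawn here, read from left to right, is a 1,3-dipolar cycloaddition of a nitrone to an alkene. Partner A is `C=CC[N+:2](=[CH2:8])[O-:4]`, which bears N2, O4 and C8, and partner B is `[CH2:9]=[CH:7]C1CCC1`, which bears C7 and C9.

I pause here and read the atoms one at a time. N2 bears the positive formal charge and O4 the negative one. C8 is the methylene end, double-bonded to N2. An allyl group also sits on N2, and I set it aside. In partner B, C7 is the alkene carbon bonded to the cyclobutane ring. C9 is the terminal methylene carbon. Two bonds must form, C8-C9 and O4-C7. The product ring then runs N2, C8, C9, C7, O4, which makes five atoms. C8-N2 drops to a single bond. C9-C7 drops to a single bond as well.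

Now I retrace the forecast, one guess at a time. The forecaster reasoned that the barrier would be that of an ordinary nitrone with an unactivated alkene. Next come the two new bonds. The forecaster reasoned that C8 and C9 would overlap well as two unhindered methylene ends. It expected O4-C7 to be noticeably longer than C8-C9 at the transition state. The forecaster argued that oxygen would be the electron-rich end of the dipole and that C7 would carry the ring. Then comes the position of the transition state. The forecaster expected a strongly exothermic step, with two sigma bonds gained at the cost of two pi bonds. It concluded that the transition state would sit early, with both new bonds still long.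

That is the forecast. I turn to the calculation and take the geometry before any energy. The saddle point has a single imaginary frequency of 401i cm-1. Along the path the bonds change in one stage.

I take the carbon-carbon contact now. The optimised structure has C8-C9 measuring 2.16 Å at the transition state. The forecast of 2.18 Å for C8-C9 is 0.02 Å longer than the calculated value and counts as a hit.

The carbon-oxygen contact is my next stop. Here the structure shows O4-C7 measuring 2.19 Å. The forecast of 2.38 Å for O4-C7 is 0.19 Å longer than the calculated value. For scale, the finished ring has C8-C9 measuring 1.54 Å at the product end of the path and O4-C7 measuring 1.45 Å.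

How high is the climb? I fix the convention before I answer. In this account, what follows is electronic energy at PBE0-D3(BJ)/def2-TZVP on geometries from B3LYP-D3(BJ)/def2-SVP in the gas phase, with each barrier counted from the separated molecules, wherever nothing else is named. The path computed for this step runs through the endo saddle point, though the exo one is lower in energy. Now I compare the methods on one set of geometries: with the saddle point and the minima on both sides kept as optimised at B3LYP-D3(BJ)/def2-SVP, the barrier in electronic energy above the separated molecules in the gas phase comes to 5.8 kcal/mol at B3LYP-D3(BJ)/def2-SVP, 7.4 kcal/mol at M06-2X/6-31G(d), 4.7 kcal/mol at PBE0-D3(BJ)/def2-SVP, 8.1 kcal/mol at ωB97X-D/def2-SVP and 8.9 kcal/mol at PBE0-D3(BJ)/def2-TZVP. The blind forecast of 14.5 kcal/mol for the barrier in electronic energy above the separated molecules at PBE0-D3(BJ)/def2-TZVP//B3LYP-D3(BJ)/def2-SVP in the gas phase lies 5.6 kcal/mol over the calculated value.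

The whole step comes out with a reaction energy of -36.2 kcal/mol in electronic energy between the separate, relaxed molecules of the two sides at PBE0-D3(BJ)/def2-TZVP//B3LYP-D3(BJ)/def2-SVP in the gas phase.

What does reaching the saddle point cost each partner? The electronic distortion energy of partner B at B3LYP-D3(BJ)/def2-SVP in the gas phase, 7.8 kcal/mol, is smaller than that of partner A, 14.2 kcal/mol. Against that cost stands an electronic interaction energy of -16.1 kcal/mol between the two distorted partners at the transition state at B3LYP-D3(BJ)/def2-SVP in the gas phase.

I look at the frontier orbitals as well. Partner A has the HOMO of partner A at -6.1 eV at B3LYP-D3(BJ)/def2-SVP and the LUMO of partner A at -0.7 eV at B3LYP-D3(BJ)/def2-SVP. Partner B has the HOMO of partner B at -6.9 eV at B3LYP-D3(BJ)/def2-SVP and the LUMO of partner B at 0.2 eV at B3LYP-D3(BJ)/def2-SVP. Across the two pairings, the gap from the HOMO of partner A to the LUMO of partner B at B3LYP-D3(BJ)/def2-SVP, 6.3 eV, and the gap from the HOMO of partner B to the LUMO of partner A at B3LYP-D3(BJ)/def2-SVP, 6.3 eV, are about the same.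

One last question remains, and it needs a convention of its own: the charges are IAO charges and the bond orders are of Wiberg's kind, in the IAO basis, at B3LYP-D3(BJ)/def2-SVP. The new contacts show C8-C9 with a bond order of 0.40 at the transition state and O4-C7 with a bond order of 0.31. Beside them I read C8-N2 with a bond order of 1.37, C9-C7 with a bond order of 1.53 and N2-O4 with a bond order of 1.22. The calculation assigns a synchronicity of 0.90 at the transition state.

I go through the progress bond by bond. C8-C9 has covered 41% of the way to its product bond order at the transition state. O4-C7 has covered 33% of the way to its product bond order. The two forming bonds have made 37% of their change in bond order on average. The blind forecast that the transition state would be early holds: the transition state is early.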